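`C[c:1]1[n:4][n:2][n:7](-c2ccc(-c3cccc(F)c3)cc2)[n:5]1`

Notes to self: one saddle point, several numbers that all get called its barrier. The tetrazole is a five-membered ring of four nitrogens and one carbon. That carbon, C1, carries a methyl group and has N4 and N5 as ring neighbours. N7 sits between N2 and N5 and carries the aryl group, a phenyl ring bearing a second, fluorinated phenyl ring. So both substituents stand on atoms of the bonds in question, the methyl group on C1 and the aryl group on N7.

The step as drawn: `C[c:1]1[n:4][n:2][n:7](-c2ccc(-c3cccc(F)c3)cc2)[n:5]1>>C[C:1]#[N+:5][N-:7]c1ccc(-c2cccc(F)c2)cc1.[N:4]#[N:2]`

As drawn, from left to right, this step is a loss of dinitrogen from a 2,5-disubstituted tetrazole to a nitrile imine.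

Reading the labels: C1-N4 breaks and N7-N2 breaks, two bonds in all, and N4 and N2 leave as dinitrogen, with N2-N4 drawn as its triple bond. What stays behind is a chain of C1, N5 and N7, with the methyl group at one end and the aryl group at the other. C1-N5 is drawn as a triple bond there, with a positive charge on N5 and a negative charge on N7.

How high is the saddle point of this step? Does that figure stay put when the energy method changes on identical structures? What do continuum solvent models do to it? And where does the path end?

A barrier means something once its energy, zero and level are fixed. Here, unless something else is named, an energy here is an electronic energy at ωB97M-V/def2-TZVP on geometries from B3LYP-D3(BJ)/def2-SVP in the gas phase, and a barrier is counted from the reactant at its lowest located minimum. The tetrazole faces a barrier of 46.5 kcal/mol in electronic energy above the reactant at its lowest located minimum at ωB97M-V/def2-TZVP//B3LYP-D3(BJ)/def2-SVP in the gas phase.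

Now hold the structures and swap the energy method. Keeping the structures of the saddle point and of the minima on both sides as B3LYP-D3(BJ)/def2-SVP gave them, the barrier in electronic energy above the reactant at its lowest located minimum in the gas phase is 38.7 kcal/mol at B3LYP-D3(BJ)/def2-SVP, 47.4 kcal/mol at M06-2X/6-31G(d), 45.1 kcal/mol at M06-2X/def2-TZVP, 47.1 kcal/mol at PBE0-D3(BJ)/def2-SVP and 46.5 kcal/mol at ωB97M-V/def2-TZVP.

Each alternative can also be set against the level that made the geometries. One comparison runs like this: going from B3LYP-D3(BJ)/def2-SVP to M06-2X/6-31G(d)//B3LYP-D3(BJ)/def2-SVP, in electronic energy in the gas phase, raises the barrier, counted from the reactant at its lowest located minimum, by 8.7 kcal/mol. In the next, going from B3LYP-D3(BJ)/def2-SVP to M06-2X/def2-TZVP//B3LYP-D3(BJ)/def2-SVP, in electronic energy in the gas phase, raises the barrier, counted from the reactant at its lowest located minimum, by 6.4 kcal/mol. In the third, going from B3LYP-D3(BJ)/def2-SVP to PBE0-D3(BJ)/def2-SVP//B3LYP-D3(BJ)/def2-SVP, in electronic energy in the gas phase, raises the barrier, counted from the reactant at its lowest located minimum, by 8.4 kcal/mol.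

The continuum models come last, two of them in each of two media. In one medium, going from the gas phase to a conductor-like polarizable continuum model of acetonitrile at B3LYP-D3(BJ)/def2-SVP, in electronic energy, moves the barrier, counted from the reactant at its lowest located minimum, by 0.9 kcal/mol, which counts as about the same. Under the second model of that medium, going from the gas phase to the SMD (solvation model based on density) continuum model of acetonitrile at B3LYP-D3(BJ)/def2-SVP, in electronic energy, raises the barrier, counted from the reactant at its lowest located minimum, by 1.6 kcal/mol. In the other medium, going from the gas phase to a conductor-like polarizable continuum model of toluene at B3LYP-D3(BJ)/def2-SVP, in electronic energy, moves the barrier, counted from the reactant at its lowest located minimum, by 0.6 kcal/mol, which counts as about the same. Again under the second model, going from the gas phase to the SMD (solvation model based on density) continuum model of toluene at B3LYP-D3(BJ)/def2-SVP, in electronic energy, raises the barrier, counted from the reactant at its lowest located minimum, by 1.3 kcal/mol.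

That leaves the far side of the saddle point, the chain product plus dinitrogen.

The step has a reaction energy in electronic energy between the minima at the two ends of the path at B3LYP-D3(BJ)/def2-SVP in the gas phase that comes to 18.0 kcal/mol.

The step also has a reaction energy in electronic energy between the minima at the two ends of the path at ωB97M-V/def2-TZVP//B3LYP-D3(BJ)/def2-SVP in the gas phase that comes to 20.0 kcal/mol.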